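Notes on the four ways this pair can close. Start with the two molecules as drawn. `CS/[CH:3]=[CH:5]/[CH:6]=[CH2:2]` is the diene: C3 at one end bears the methylthio group, C5 and C6 stand in the middle, and C2 at the other end is a bare methylene terminus. `c1coc(C[CH:7]=[O:9])c1` is the aldehyde: the carbonyl carbon C7 is double-bonded to O9 and joined to a methylene group, and that methylene carries a furan ring. So the sulfur sits directly on a reacting atom, and the furan ring stands one methylene away from C7.

The fork is about which diene end meets which carbonyl end. On the meta paths C2-C7 forms and C3-O9 forms, drawn here for exo meta: `CS/[CH:3]=[CH:5]/[CH:6]=[CH2:2].c1coc(C[CH:7]=[O:9])c1>>CS[C@H:3]1[CH:5]=[CH:6][CH2:2][C@H:7](Cc2ccco2)[O:9]1`. On the ortho paths C3-C7 forms and C2-O9 forms, drawn here for exo ortho: `CS/[CH:3]=[CH:5]/[CH:6]=[CH2:2].c1coc(C[CH:7]=[O:9])c1>>CS[C@H:3]1[CH:5]=[CH:6][CH2:2][O:9][C@@H:7]1Cc1ccco1`. Either way C7-O9, C3-C5 and C2-C6 drop to single bonds, C5-C6 rises to a double bond, and a six-membered ring closes with O9 in it. In a meta product O9 and the sulfur share C3; in an ortho product C3 is bonded to C7, and O9 is bonded to C2. Each connectivity comes as an exo and an endo path, with these products: exo meta `CS[C@H]1C=CC[C@H](Cc2ccco2)O1`, endo meta `CS[C@H]1C=CC[C@@H](Cc2ccco2)O1`, exo ortho `CS[C@H]1C=CCO[C@@H]1Cc1ccco1`, endo ortho `CS[C@@H]1C=CCO[C@@H]1Cc1ccco1`.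

From the structures one would expect the methylthio group on C3 to push electron density through the diene. The forecaster reasoned that the largest share of the highest filled orbital would land on C2. It reasoned that C7 would carry the largest share of the empty orbital. The forecaster judged that the best match would pair C2 with C7 and C3 with O9. The forecaster argued that the sulfur would support partial positive charge on C3 in a meta transition state. The forecaster thought that mismatched polarity and lost sulfur support would raise both ortho barriers. The forecaster reasoned that an endo path would let the pendant furan ring lie across the diene for extra contact. The forecaster expected that endo would come slightly below exo in each pair.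

Energies now. Unless something else is named, barriers are counted from the separated molecules and given in electronic energy, in the gas phase, at ωB97M-V/def2-TZVP//B3LYP-D3(BJ)/def2-SVP. The blind forecast that the barriers would rise in the order the endo meta path, the exo meta path, the endo ortho path and the exo ortho path holds as far as the calculation tells them apart: in rising order of the barrier in electronic energy above the separated molecules at ωB97M-V/def2-TZVP//B3LYP-D3(BJ)/def2-SVP in the gas phase: the endo meta path, 17.6 kcal/mol, and the exo meta path, 18.4 kcal/mol, about the same; the exo ortho path, 25.1 kcal/mol, and the endo ortho path, 25.3 kcal/mol, about the same.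

On to the saddle points, each with the reacting atoms in a ring of six atoms. Bond orders are Wiberg bond orders in the IAO basis, at B3LYP-D3(BJ)/def2-SVP. Endo meta comes with C2-C7 at 1.89 Å and C3-O9 at 2.30 Å at the transition state of the endo meta path. On average the two forming bonds stand at 38% of their change in bond order. At the transition state of the endo meta path, C2-C7 is further along than C3-O9, and the transition state of the endo meta path is early.

Exo meta has C2-C7 at 1.96 Å and C3-O9 at 2.18 Å at the transition state of the exo meta path. On average the two forming bonds stand at 40% of their change in bond order. At the transition state of the exo meta path, C2-C7 is further along than C3-O9, and the transition state of the exo meta path is central.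

Over to the ortho connectivity. The endo ortho saddle point shows C3-C7 at 2.09 Å and C2-O9 at 1.95 Å at the transition state of the endo ortho path. On average the two forming bonds stand at 44% of their change in bond order, and the transition state of the endo ortho path is central.

Exo ortho has C3-C7 at 2.12 Å and C2-O9 at 1.94 Å at the transition state of the exo ortho path. On average the two forming bonds stand at 44% of their change in bond order. At the transition state of the exo ortho path, C3-C7 and C2-O9 are about equally far along, and the transition state of the exo ortho path is central.

Now all four at once, on how evenly the two forming bonds stand. In rising order of the synchronicity at the transition state: the endo meta path, 0.55; the exo meta path, 0.67; the endo ortho path, 0.96, and the exo ortho path, 0.99, about the same.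

Back to the barriers, with the meta pair up close. The barrier in electronic energy above the separated molecules at ωB97M-V/def2-TZVP//B3LYP-D3(BJ)/def2-SVP in the gas phase of the exo meta path and that of the endo meta path lie 0.8 kcal/mol apart, which counts as about the same. The endo meta path and the exo meta path lie too close to name a winner. Beside the endo ortho path, the barrier in electronic energy above the separated molecules at ωB97M-V/def2-TZVP//B3LYP-D3(BJ)/def2-SVP in the gas phase of the endo meta path lies 7.7 kcal/mol below that of the endo ortho path. Beside the exo ortho path, the barrier in electronic energy above the separated molecules at ωB97M-V/def2-TZVP//B3LYP-D3(BJ)/def2-SVP in the gas phase of the endo meta path lies 7.5 kcal/mol below that of the exo ortho path.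

Last come the product sides. In rising order of the reaction energy in electronic energy between the separate, relaxed molecules of the two sides at ωB97M-V/def2-TZVP//B3LYP-D3(BJ)/def2-SVP in the gas phase: the exo meta path, -32.7 kcal/mol; the endo meta path, -29.0 kcal/mol, and the endo ortho path, -28.6 kcal/mol, about the same; the exo ortho path, -27.0 kcal/mol. Does the reaction energy go along with the barrier here? Among the four paths, in every pair that differs in both, the lower barrier in electronic energy above the separated molecules at ωB97M-V/def2-TZVP//B3LYP-D3(BJ)/def2-SVP in the gas phase goes with the lower reaction energy between the separate, relaxed molecules of the two sides; in one further pair the barrier differs though the reaction energy does not.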